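Take the drawing in front of you: `CC[CH:3]=[N+:6]=[N-:5].C[C:2]#[C:1]C1CCC1>>CC[C@@H:3]1[N:6]=[N:5][C:1](C2CCC2)=[C:2]1C`. The diazo compound `CC[CH:3]=[N+:6]=[N-:5]` carries an ethyl group on C3, and the alkyne `C[C:2]#[C:1]C1CCC1` carries a methyl group on C2 and a cyclobutyl group on C1. Two bonds form, C3-C2 and N5-C1, and a ring of five atoms closes. Now replace the ethyl group with a methoxycarbonyl group and you have `COC(=O)[CH:3]=[N+:6]=[N-:5]`, facing the same alkyne. Where does the change sit? On C3 itself, an atom that gains a bond.

What would you predict from the structures alone? Here a forecaster reasoned without any number. The forecaster reasoned that the pairing would be governed by the occupied orbital of the diazo compound meeting the empty orbital of the alkyne. It reasoned that an ethyl group would raise that occupied orbital and make the diazo compound a better nucleophile toward the alkyne. The ester group should withdraw electron density from C3 and lower that orbital. The forecaster argued that conjugation with the carbonyl would have to be paid back as C3 bent toward C2. The forecaster expected the ethyl member to have the noticeably lower barrier.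

Unless the sentence names something else, read every energy as electronic energy at ωB97M-V/def2-TZVP on geometries from B3LYP-D3(BJ)/def2-SVP in the gas phase and every barrier as measured from the separated molecules. The blind forecast that the ethyl member would have the lower barrier holds: the barrier in electronic energy above the separated molecules at ωB97M-V/def2-TZVP//B3LYP-D3(BJ)/def2-SVP in the gas phase for the ethyl member, 16.8 kcal/mol, is lower than that for the methoxycarbonyl member, 20.8 kcal/mol. On the size of the gap, the blind forecast of 4.0 kcal/mol for the gap by which the ethyl member would lie below the other, both barriers taken in electronic energy above the separated molecules at ωB97M-V/def2-TZVP//B3LYP-D3(BJ)/def2-SVP in the gas phase, came out exactly right, which counts as a hit.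

What does the swap on C3 do to the barrier, then? The barrier in electronic energy above the separated molecules at ωB97M-V/def2-TZVP//B3LYP-D3(BJ)/def2-SVP in the gas phase of the ethyl member lies 4.0 kcal/mol below that of the methoxycarbonyl member. One more pair of barriers belongs here, from the method that gave the geometries. The barrier in electronic energy above the separated molecules at B3LYP-D3(BJ)/def2-SVP in the gas phase for the methoxycarbonyl member, 16.6 kcal/mol, is higher than that for the ethyl member, 13.5 kcal/mol. Where does each step end? The reaction energy in electronic energy between the separate, relaxed molecules of the two sides at ωB97M-V/def2-TZVP//B3LYP-D3(BJ)/def2-SVP in the gas phase for the ethyl member, -58.9 kcal/mol, is lower than that for the methoxycarbonyl member, -48.9 kcal/mol.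

Now step inside the transition states. In each, the reacting atoms form a ring of five atoms, and the methoxycarbonyl member has its carbonyl group s-trans. The bond orders are of Wiberg's kind, in the IAO basis, at B3LYP-D3(BJ)/def2-SVP. The changed group stands on C3. The bond to ask about next is C3-C2, the new bond at that atom. What do you find there? The two members are about the same in the C3-C2 distance and the share of its change in bond order that C3-C2 has made, all at the transition state. Turn then to the other new bond, N5-C1, which joins the terminal nitrogen to the carbon bearing the cyclobutyl group. How long is it? N5-C1 at the transition state of the methoxycarbonyl member, 2.22 Å, is shorter than that bond at the transition state of the ethyl member, 2.34 Å. And how far has it come in bond order? N5-C1 has made 27% of its change in bond order at the transition state of the methoxycarbonyl member, and N5-C1 has made 22% of its change in bond order at the transition state of the ethyl member. Where on the path do the two saddle points stand? The transition state is early in both members.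

Does the N5-C1 distance at the transition state go along with the barrier in this pair?

In this pair the lower barrier in electronic energy above the separated molecules at ωB97M-V/def2-TZVP//B3LYP-D3(BJ)/def2-SVP in the gas phase goes with the longer N5-C1 distance at the transition state.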